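Start with nothing but the drawing: `N#CC[N:1]=[N+:7]=[N-:8].FC(F)(F)C[C:3]#[CH:6]>>N#CC[n:1]1[n:7][n:8][c:3](CC(F)(F)F)[cH:6]1`. On the left, N1 is the end of the azide that carries a methylene group, and that methylene bears a cyano group. In the alkyne, C3 carries a methylene group that bears a trifluoromethyl group, while C6 carries a hydrogen. On the right, N1, N7, N8, C3 and C6 make up a five-membered ring. What must happen for that ring to exist? The drawing demands two new bonds, N1-C6 and N8-C3. As drawn, from left to right, this step is a 1,3-dipolar cycloaddition of an azide to an alkyne.

What does a sceptic need to know before trusting any barrier for this step? The origin of the structures comes first: the saddle point and the minima on both sides were optimised at B3LYP-D3(BJ)/def2-SVP, and every other level here is a single point on those geometries. Then come the open questions. How high is the barrier at the geometry's own level? How far does its value differ at the other levels, and what becomes of the reaction energy?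

Unless something else is named, an energy here is an electronic energy at B3LYP-D3(BJ)/def2-SVP in the gas phase and a barrier is counted from the separated molecules. On the optimised structures, the calculation finds a 12.8 kcal/mol barrier at B3LYP-D3(BJ)/def2-SVP in the gas phase, in electronic energy, above the separated molecules. Across the two sides it has a reaction energy of -76.3 kcal/mol at B3LYP-D3(BJ)/def2-SVP in the gas phase, in electronic energy, between the separate, relaxed molecules of the two sides.

Those two numbers belong to one level. Which level is to be asked next? Take the one that keeps the basis set and changes the functional. Here the computed step carries a 12.7 kcal/mol barrier at PBE0-D3(BJ)/def2-SVP//B3LYP-D3(BJ)/def2-SVP in the gas phase, in electronic energy, above the separated molecules. For the two sides this single point yields a reaction energy of -85.7 kcal/mol at PBE0-D3(BJ)/def2-SVP//B3LYP-D3(BJ)/def2-SVP in the gas phase, in electronic energy, between the separate, relaxed molecules of the two sides. Going from B3LYP-D3(BJ)/def2-SVP to PBE0-D3(BJ)/def2-SVP//B3LYP-D3(BJ)/def2-SVP, in electronic energy in the gas phase, moves the barrier, counted from the separated molecules, by 0.1 kcal/mol: the two values count as about the same.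

What happens when functional and basis set both change? The next single point yields a 16.9 kcal/mol barrier at M06-2X/6-31G(d)//B3LYP-D3(BJ)/def2-SVP in the gas phase, in electronic energy, above the separated molecules. Across the two sides the calculation then has a reaction energy of -80.9 kcal/mol at M06-2X/6-31G(d)//B3LYP-D3(BJ)/def2-SVP in the gas phase, in electronic energy, between the separate, relaxed molecules of the two sides. Going from B3LYP-D3(BJ)/def2-SVP to M06-2X/6-31G(d)//B3LYP-D3(BJ)/def2-SVP, in electronic energy in the gas phase, raises the barrier, counted from the separated molecules, by 4.1 kcal/mol.

One level is still unasked, with a functional and a basis set of its own. What remains to be known is its pair of numbers and its shift against the geometry's own level. For the saddle point, this single point comes to an 18.1 kcal/mol barrier at ωB97X-D/6-311+G(d,p)//B3LYP-D3(BJ)/def2-SVP in the gas phase, in electronic energy, above the separated molecules. The two sides stand at a reaction energy of -76.8 kcal/mol at ωB97X-D/6-311+G(d,p)//B3LYP-D3(BJ)/def2-SVP in the gas phase, in electronic energy, between the separate, relaxed molecules of the two sides. Going from B3LYP-D3(BJ)/def2-SVP to ωB97X-D/6-311+G(d,p)//B3LYP-D3(BJ)/def2-SVP, in electronic energy in the gas phase, raises the barrier, counted from the separated molecules, by 5.3 kcal/mol.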